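`C[C:4](=O)[C:5](=O)C[C:2](=O)[NH2:3]`

Four bonds carry this step. C5-C2 forms and C4-N3 forms, while C5-C4 breaks and C2-N3 breaks. The starting material is `C[C:4](=O)[C:5](=O)C[C:2](=O)[NH2:3]`, an open chain. C4 is the ketone carbon that bears the methyl group, C5 is the ketone carbon next to it, and a methylene group links C5 to the amide carbon C2, which holds the amino nitrogen N3. In effect the acetyl group on C5 and the amino group on C2 change partners. The acetyl carbon C4 ends up on N3, which gives the amide `CC(N)=O`. C5 and C2, already bridged by the methylene carbon, become joined to each other, so a three-membered carbon ring with two carbonyl groups is left, `O=C1CC1=O`.

At the saddle point the reacting atoms C2, N3, C4 and C5 form a ring of four atoms. The saddle point and the minima on both sides of it were optimised at B3LYP-D3(BJ)/def2-SVP; every other level named below is a single point on those structures.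

What does a bench chemist want from such a result? How high is the barrier for this swap of partners? And how does the answer depend on the level that is asked? For the bookkeeping, energies are given in electronic energy at B3LYP-D3(BJ)/def2-SVP in the gas phase, unless something else is named, and a barrier is counted from the minimum at the reactant end of the path.

The shifts come before the absolute values, taken from the geometry's own level outward. Leaving the basis set as it is and changing only the method, set against B3LYP-D3(BJ)/def2-SVP, B3LYP/def2-SVP//B3LYP-D3(BJ)/def2-SVP raises the barrier, counted from the minimum at the reactant end of the path, by 1.6 kcal/mol, both in electronic energy in the gas phase. Next in line is another method with another basis set: set against B3LYP-D3(BJ)/def2-SVP, M06-2X/def2-TZVP//B3LYP-D3(BJ)/def2-SVP moves the barrier, counted from the minimum at the reactant end of the path, by 0.5 kcal/mol, which counts as about the same, both in electronic energy in the gas phase. For the third of the single-point levels, set against B3LYP-D3(BJ)/def2-SVP, ωB97M-V/def2-TZVP//B3LYP-D3(BJ)/def2-SVP raises the barrier, counted from the minimum at the reactant end of the path, by 1.7 kcal/mol, both in electronic energy in the gas phase.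

Now the barriers themselves, in the same order: keeping the structures of the saddle point and of the minima on both sides as B3LYP-D3(BJ)/def2-SVP gave them, the barrier in electronic energy above the minimum at the reactant end of the path in the gas phase is 92.0 kcal/mol at B3LYP-D3(BJ)/def2-SVP, 93.6 kcal/mol at B3LYP/def2-SVP, 92.6 kcal/mol at M06-2X/def2-TZVP and 93.7 kcal/mol at ωB97M-V/def2-TZVP.

What about the energy of the two products against the starting chain? On the optimised structures the calculation finds a reaction energy in electronic energy between the minima at the two ends of the path at B3LYP-D3(BJ)/def2-SVP in the gas phase that comes to 56.6 kcal/mol. The single point with the same basis set yields a reaction energy in electronic energy between the minima at the two ends of the path at B3LYP/def2-SVP//B3LYP-D3(BJ)/def2-SVP in the gas phase that comes to 55.9 kcal/mol. The next level in the row returns a reaction energy in electronic energy between the minima at the two ends of the path at M06-2X/def2-TZVP//B3LYP-D3(BJ)/def2-SVP in the gas phase that comes to 56.9 kcal/mol. The row closes with a reaction energy in electronic energy between the minima at the two ends of the path at ωB97M-V/def2-TZVP//B3LYP-D3(BJ)/def2-SVP in the gas phase that comes to 57.3 kcal/mol.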